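`Clc1c[c:2]([N:4]=[N+:5]=[N-:9])[n:3]cn1`

Is N3-N9 the one bond to be made, and is any bond broken, in `Clc1c[c:2]([N:4]=[N+:5]=[N-:9])[n:3]cn1>>Clc1c[c:2]2[n:4][n:5][n:9][n:3]2cn1`? The step drawn here, read from left to right, is an azide-tetrazole ring closure.

N3-N9 is the one new bond, and the drawing marks no bond as broken. The reactant `[N-:9]=[N+:5]=[N:4][c:2]1cc(Cl)nc[n:3]1` is a chloropyrimidine: a six-membered ring of four carbon and two nitrogen atoms, with chlorine on one ring carbon and the azide group on C2. N3 is the ring nitrogen attached to C2, and in the reactant it carries no formal charge. The azide group is the open chain N4, N5, N9, attached to C2 through N4. C2-N4 is drawn as a single bond, and N5-N9 as a double bond. N5 carries a formal plus charge and the terminal atom N9 a formal minus charge.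

The product `Clc1c[c:2]2[n:4][n:5][n:9][n:3]2cn1` is one bicyclic molecule. N3-N9 closes a five-membered ring made of C2, N4, N5, N9 and N3, which holds four nitrogen atoms and one carbon atom. This new ring shares the atoms C2 and N3 with the six-membered ring. N3 now has three ring bonds, and N9 has two neighbours in place of one. C2-N4 gains double-bond character, and N5-N9 becomes a bond of the new ring. The product is drawn with no formal charges.

A single level serves throughout, B3LYP-D3(BJ)/def2-SVP in the gas phase, for geometries and harmonic frequencies too; the two reaction energies told here are taken between the reactant and the product, each at its lowest located minimum, as the product side's energy less the reactant side's; in this class one molecule becomes another; 298.15 K, every species an ideal gas at 1 atm. This step has an electronic reaction energy of 6.4 kcal/mol; in free energy it stands at 8.2 kcal/mol: a correction of +1.8 kcal/mol. +1.7 kcal/mol is the entropy term by itself: with the count of molecules unchanged, translation carries over and rotation nearly so; beside the entropy term stands +0.1 kcal/mol of zero-point energy and thermal enthalpy. Leaving the class aside and counting all 14,077 computed steps in which one molecule becomes another, none larger than 26 non-hydrogen atoms, around a median of 0.0 kcal/mol, four in five of the corrections lie from -1.7 kcal/mol to +2.8 kcal/mol; for a step whose class is not counted, that gives: the electronic reaction energy as it stands, margin 2.8 kcal/mol. Within the class, over 401 counted steps, the correction has its median at +2.2 kcal/mol; +1.9 kcal/mol to +2.7 kcal/mol holds four of five; this step lies under that range. Knowing the class sharpens the estimate: add 2.2 kcal/mol to the electronic reaction energy of a further step to reach the one in free energy, margin 0.5 kcal/mol (how far that range reaches from its median); both margins are on the correction between the two kinds of energy, neither on the level's own error. Here the rule by the count of molecules leaves 6.4 kcal/mol as it stands, and the calculation gives 8.2 kcal/mol: a gap of 1.8 kcal/mol, inside that rule's margin of 2.8 kcal/mol. The class's rule, worked likewise: 6.4 kcal/mol plus 2.2 kcal/mol gives 8.6 kcal/mol, 0.4 kcal/mol from the computed 8.2 kcal/mol, inside the class's margin of 0.5 kcal/mol; of the two the class's rule lands nearer; a step beyond the end of the class's range that lies nearer the median can still lie inside the class's margin, which is that range's longer side.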